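Question: for the shift of an ethyl group in `C[CH2:9][C:5](N)(N)[C:4](N)=[C:8]=N>>[H]/N=[C:8](/[C:4](N)=[C:5](N)N)[CH2:9]C`, what did a forecast from the structures alone say about the saddle point and the barrier, and what does the calculation give?

The forecaster could see the two drawn structures, the list of bonds that change, and the level and medium asked about; it saw no number of the calculation. The reactant is `C[CH2:9][C:5](N)(N)[C:4](N)=[C:8]=N` and the product is `[H]/N=[C:8](/[C:4](N)=[C:5](N)N)[CH2:9]C`. In the reactant the methylene carbon C9 of the ethyl group is bonded to C5, which also carries two amino groups and is bonded to C4. C4 bears a third amino group and is doubly bonded to C8, and C8 is doubly bonded to a nitrogen as well. Between the two drawings C9-C5 breaks and C9-C8 forms. C4-C8 drops to a single bond, and C4-C5 rises to a double bond. The reacting atoms C9, C5, C4 and C8 make up a ring of four atoms at the transition state.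

The forecaster reasoned that moving a saturated carbon over three atoms in a single event is electronically awkward, and it reasoned that such a step should carry a high barrier. It expected two features to bring that barrier down. The forecaster thought that the two amino groups on C5 would stabilise whatever positive or radical character develops there as the old bond loosens. It also thought that C8 would take up the migrating carbon readily. The forecaster judged that giving up a carbon-carbon single bond against only a weak new bond would keep the cost considerable all the same.

On the geometry, the forecaster pictured C9 bridging the backbone, with partial bonds to both C5 and C8. It expected the product to be the more stable side, so the breaking bond should be only moderately stretched and the forming bond should be somewhat longer than the breaking one. The forecaster concluded that the transition state would be central.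

Now the calculation, geometry first. The saddle point shows 2.28 Å for C9-C5 and 2.21 Å for C9-C8 at the transition state. For what comes next, the bond orders are of Wiberg's kind, in the IAO basis and the charges are IAO charges, at B3LYP-D3(BJ)/def2-SVP on the data set's geometries. The calculation gives a C9-C5 bond order of 0.34 at the transition state and a C9-C8 bond order of 0.34. The backbone shows a C4-C8 bond order of 1.53 and a C4-C5 bond order of 1.05. On the share of its change that each of the two bonds to C9 shows: C9-C5 stands at 65% of its change in bond order, and C9-C8 stands at 34% of its change in bond order. For the pair, on average the two forming and breaking bonds stand at 50% of their change in bond order. The charges that the calculation gives are a charge of -0.40 e on C9, a charge of 0.14 e on C8 and a charge of 0.30 e on C5.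

For the energies, what follows is electronic energy at B3LYP-D3/TZVP in the gas phase wherever nothing else is named, with each barrier counted from the reactant as the data set optimised it on its own. The energies are the RGD1 data set's own, at B3LYP-D3/TZVP; the set assigned the saddle point to this reaction with a trained classifier and reports no path followed from it at a DFT level; bond orders and charges are ours, at B3LYP-D3(BJ)/def2-SVP on the data set's geometries. The data set lists this step in the opposite direction: the side told here as the reactant is the one that it lists as the product, and the barrier told here is counted from the data set's own energies of the saddle point and of that side. The calculation gives a barrier in electronic energy at B3LYP-D3/TZVP in the gas phase (above the reactant as the data set optimised it on its own) that comes to 56.5 kcal/mol. Between the two sides it gives a -29.7 kcal/mol reaction energy in electronic energy at B3LYP-D3/TZVP in the gas phase (between the molecules of the two sides, each as the data set optimised it on its own). For the way back it gives a reverse barrier in electronic energy at B3LYP-D3/TZVP in the gas phase (above the product as the data set optimised it on its own) that comes to 86.2 kcal/mol.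

The verdicts come item by item. On the breaking bond: the blind forecast of 2.08 Å for C9-C5 at the transition state came out 0.20 Å too short. On the forming bond: the forecast of 2.22 Å for C9-C8 came out 0.01 Å too long, which counts as a hit. On the position of the transition state: the blind forecast that the transition state would be central holds: the transition state is central. On the barrier: the blind forecast of 41.0 kcal/mol for the barrier in electronic energy at B3LYP-D3/TZVP in the gas phase (above the reactant as the data set optimised it on its own) came out 15.5 kcal/mol too low.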